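The forecaster thought at once of a trimethylsilyl group hopping from carbon to oxygen inside one molecule. The starting material is `CCOC(=O)C[Si](C)(C)C`, an ester with the silyl group on the carbon next to the carbonyl, and the product is `C=C(OCC)O[Si](C)(C)C`, where the same silyl group hangs on what used to be the carbonyl oxygen. With labels the whole change reads `CCO[C:1](=[O:4])[CH2:2][Si:6](C)(C)C>>CCO[C:1]([O:4][Si:6](C)(C)C)=[CH2:2]`. Read off the drawings, Si6-C2 breaks and Si6-O4 forms. In the same step C2-C1 rises to a double bond and C1-O4 drops to a single bond.

The forecaster pictured a small ring at the top of the path made of Si6, C2, C1 and O4. It reasoned that silicon would become five-coordinate there, and mistakenly placed the leaving carbon and the incoming oxygen opposite each other with the three methyl groups around the middle, though so small a ring must hold that carbon and oxygen on the same side of silicon. The forecaster argued that C2 is a primary carbon and, mistakenly, that it would get little help from substituents for any negative character that develops as silicon leaves, when in fact the neighbouring ester carbonyl stabilises such charge, as in an enolate. It thought the small ring would squeeze the angle at C1, and it expected the barrier to be one that calls for heating. For the geometry, the forecaster reasoned that both bonds to a five-coordinate silicon should be stretched beyond their normal lengths by similar amounts. The forecaster judged the two bonds to be comparably developed and the double-bond shift to be midway, so it expected a central transition state.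

Now to what the calculation has for the geometry. On the reactant side the optimised structure has Si6-C2 measuring 1.92 Å at the reactant end of the path. At the saddle point the same bond appears as Si6-C2 measuring 2.34 Å at the transition state. The forecast of 2.25 Å for Si6-C2 was 0.09 Å too short, which counts as a hit. The new bond to oxygen comes next, with Si6-O4 measuring 1.96 Å. On this distance, the forecast of 2.05 Å for Si6-O4 was 0.09 Å too long, which counts as a hit. Once the silyl group has arrived, the structure shows Si6-O4 measuring 1.71 Å at the product end of the path.

How much of a bond is there at these distances? A word on definitions: bond orders are Wiberg bond orders in the IAO basis and charges are IAO charges, at B3LYP-D3(BJ)/def2-SVP. The saddle point carries an Si6-O4 bond order of 0.41 at the transition state and an Si6-C2 bond order of 0.35. Along the carbon backbone of the ring it has a C2-C1 bond order of 1.32 and a C1-O4 bond order of 1.29. Counted as progress, on average the two forming and breaking bonds stand at 57% of their change in bond order. The blind forecast that the transition state would be central holds: this is a central transition state. As for the course of the path, the path runs in one stage.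

That leaves the energies, and a convention goes with them: energies are given in free energy (low modes after Grimme, 1 atm) at PBE0-D3(BJ)/def2-TZVP//B3LYP-D3(BJ)/def2-SVP in the gas phase, unless something else is named, and a barrier is counted from the reactant at its lowest located minimum. Across the whole reaction the computed balance is a 4.2 kcal/mol reaction energy in free energy (low modes after Grimme, 1 atm) between the separate, relaxed molecules of the two sides at PBE0-D3(BJ)/def2-TZVP//B3LYP-D3(BJ)/def2-SVP in the gas phase. For the climb to the saddle point the calculation finds a barrier in free energy (low modes after Grimme, 1 atm) above the reactant at its lowest located minimum at PBE0-D3(BJ)/def2-TZVP//B3LYP-D3(BJ)/def2-SVP in the gas phase that comes to 36.7 kcal/mol. Against that number, the blind forecast of 32.0 kcal/mol for the barrier in free energy (low modes after Grimme, 1 atm) above the reactant at its lowest located minimum at PBE0-D3(BJ)/def2-TZVP//B3LYP-D3(BJ)/def2-SVP in the gas phase was 4.7 kcal/mol too low.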